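`[RhH:5]<-1(<-[P](C(C)C)(C(C)C)C(C)C)(<-[C-]#[O+])(<-[CH2:2]=[CH:4]1c1nc2ccccc2o1)<-[C-:3]#[O+]`

Our organic partner is a benzoxazole, a benzene ring fused to an oxazole ring, with a vinyl group on the ring carbon between nitrogen and oxygen, and that vinyl group sits side-on on rhodium through C2 and C4. Here is the step for vinylbenzoxazole on its rhodium hydride: `[RhH:5]<-1(<-[P](C(C)C)(C(C)C)C(C)C)(<-[C-]#[O+])(<-[CH2:2]=[CH:4]1c1nc2ccccc2o1)<-[C-:3]#[O+]>>[Rh:5](<-[P](C(C)C)(C(C)C)C(C)C)(<-[C-:3]#[O+])([C@@H:4](c1nc2ccccc2o1)[CH3:2])<-[C-]#[O+]`. Arrows in the drawing mark atoms through which ligands lend electrons to the metal, and neighbouring carbons with arrows are held side-on as one unit. The neural network potential OrbMol v2 yielded both geometries and energies. Reading around the metal, at the start Rh5 holds triisopropylphosphine and two carbon monoxide ligands, and H5 sits on Rh5 as well. The step is a hydride shift from rhodium to the end carbon of a bound alkene. By the drawing, C2-H5 forms, and Rh5-H5 and Rh5-C2 break. At the end of the drawing, C4 holds Rh5 by a single bond and carries a methyl group built from C2 and the former H5, with the benzoxazole still on C4.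

The drawing leaves questions open. How does the alkene lie against the Rh5-H5 bond at the start? The alkene starts turned across the bond from Rh5 to H5 and must line up on the way. How many ligand arrangements enter our walk? One arrangement of the ligands was computed.

Now we follow the hydrogen across. Rh5-H5 goes from 1.55 Å in the reactant form to 1.62 Å in the transition state. C2-H5 is 1.62 Å at the saddle point and 1.09 Å in the product form. Next we look at how the metal holds the alkene carbons. At the transition state Rh5-C2 stands at 2.26 Å, and Rh5-C4 is 2.18 Å in the transition structure. We turn to the triangle that carries the hydrogen over. The angle C4-Rh5-H5 measures 78° in the transition structure, and at the saddle point the angle Rh5-H5-C2 comes to 89°. Along the old alkene, C4-C2 is 1.39 Å in the reactant form, 1.42 Å at the saddle point and 1.54 Å in the product form. The carbon monoxide at C3 stays on the metal throughout. Rh5-C3 is 1.95 Å in the reactant form and 2.00 Å at the transition state.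

Now we come to the energies. OrbMol v2 imitates ωB97M-V/def2-TZVPD; a small network trained at this level on like steps corrected its electronic energies. Electronic energies contain no zero-point energy, while a hydrogen moves in this step. The measure is gas-phase electronic energy, from the starting minimum. The walk up meets a 9.2 kcal/mol barrier. A single starting conformer lies behind the barrier. The second minimum sits 10.5 kcal/mol below the first, leaving an activation barrier of 19.7 kcal/mol for the way back.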